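In `C[c:10]1[n:7][cH:1][cH:6][n:11][n:4]1` the ring carbon C10 bears the methyl group and stands between the ring nitrogens N7 and N4, while C6 carries a hydrogen and is bonded to C1 and N11. C10 and C6 stand opposite each other in the ring, with N7 and C1 on one side and N4 and N11 on the other. In `COC(=O)[C:8](OC(C)=O)=[CH2:5]` the terminal methylene carbon C5 is double-bonded to C8, and C8 carries both the acetoxy group and the methyl ester group. The step as drawn is `C[c:10]1[n:7][cH:1][cH:6][n:11][n:4]1.COC(=O)[C:8](OC(C)=O)=[CH2:5]>>COC(=O)[C@:8]1(OC(C)=O)[C@@H:6]2[CH:1]=[N:7][C@@:10](C)([N:4]=[N:11]2)[CH2:5]1`. As drawn, from left to right, this step is a Diels-Alder reaction of an azine with an alkene. Two bonds form, C10-C5 and C6-C8, so C5 and C8 become a two-carbon bridge between C10 and C6. The product keeps every atom of the ring, with N4 and N11 as one further bridge and N7 and C1 as another. C5-C8 drops to a single bond, and the product shows N4-N11 and N7-C1 as double bonds.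

From these structures one would expect the acetoxy oxygen to push electron density onto C5, and that carbon should reach the ring first. The forecaster reasoned that C10-C5 should change before C6-C8, which was thought to lag at a carbon bearing two oxygen-containing substituents. The forecaster expected a single stage and a transition state lying roughly midway. The forecaster inferred the height of the barrier from an electron-poor diene paired with a weakly donating partner.

For the path itself, the level is B3LYP-D3(BJ)/def2-SVP in the gas phase and the energies are given in electronic energy, unless something else is named; a barrier is counted from the complex of the two partners. Bond orders are Wiberg bond orders in the IAO basis. For C10-C5 and C6-C8, 25% into the stretch of the path in which the bonds change, the electronic energy at B3LYP-D3(BJ)/def2-SVP in the gas phase stands at 19.9 kcal/mol above the complex of the two partners; C10-C5 is 2.37 Å long (bond order 0.13), C6-C8 is 2.47 Å long (0.10). Where does the transition state lie? The transition state lies at 55% of the stretch of the path in which the bonds change. The blind forecast that the transition state would be central holds: judged by how far the bond changes have come, the transition state is central. The climb to it costs a 27.4 kcal/mol barrier in electronic energy above the complex of the two partners at B3LYP-D3(BJ)/def2-SVP in the gas phase, next to a 27.0 kcal/mol barrier in electronic energy above the complex of the two partners at ωB97M-V/def2-TZVP//B3LYP-D3(BJ)/def2-SVP in the gas phase. For the height of the climb, the blind forecast of 22.0 kcal/mol for the barrier in electronic energy above the complex of the two partners at B3LYP-D3(BJ)/def2-SVP in the gas phase lies 5.4 kcal/mol under the calculated value.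

At which points of the stretch do C10-C5 and C6-C8 reach their midway mark? C10-C5 is half changed at 56% of the stretch of the path in which the bonds change, and C6-C8 is half changed at 63% of that stretch. As to the sequence, the blind forecast that C10-C5 would change before C6-C8 along the path has the numbers leaning its way: they put C10-C5 ahead, though not by enough on every measure for a firm call. The forecast that the path would run in one stage holds: along the path the bonds change in one stage.

Once more at C10-C5 and C6-C8, 75% into the stretch of the path in which the bonds change, the electronic energy at B3LYP-D3(BJ)/def2-SVP in the gas phase stands at 20.1 kcal/mol above the complex of the two partners; C10-C5 is 1.81 Å long (bond order 0.74), C6-C8 is 1.99 Å long (0.62). The point at 75% of that stretch is not the path's end: its energy stands 23.8 kcal/mol above the minimum at the product end of the path. The calculation has a reaction energy in electronic energy between the minima at the two ends of the path at B3LYP-D3(BJ)/def2-SVP in the gas phase that comes to -3.7 kcal/mol. For steps of this kind the more reliable ωB97M-V/def2-TZVP puts the reaction energy about 6 kcal/mol lower than B3LYP-D3(BJ)/def2-SVP does, which would make it about -10 kcal/mol for this step.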